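A: The drawing comes first: `COc1cc(/[CH:8]=[CH:2]/[C:3](=O)N2CCCCCC2=O)cc(OC)c1OC.COC(=O)C[S-:5]>>COC(=O)C[S:5][C@H:8](c1cc(OC)c(OC)c(OC)c1)/[CH:2]=[C:3](\[O-])N1CCCCCC1=O`. C8 bears a phenyl ring with three methoxy groups and is double-bonded to C2. C2 carries one hydrogen and is joined to C3. C3 bears a carbonyl oxygen and a ring nitrogen. That ring is seven-membered and holds a second carbonyl group beside the nitrogen. On the other partner, S5 bears the negative charge and a methylene group, and that methylene carries the methyl ester group.

B: Which bonds have to change?

A: C8-S5 forms. C8-C2 falls to a single bond, as does the bond from C3 to its oxygen, and C2-C3 rises to a double bond. In the product the negative charge sits on the oxygen of C3. The reaction is a conjugate addition of a thiolate to an unsaturated carbonyl compound.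

B: What would one expect from the structures?

A: The forecaster had the structures, the changing bonds, the method and the questions, and no number. The forecaster reasoned that a nitrogen shared between two carbonyl groups would be a poor donor to C3 and would lower the barrier. The forecaster judged that donation from the three methoxy groups would make C8 less electrophilic and raise the barrier. Addition should also sacrifice conjugation between the ring and the alkene. The forecaster thought the nearby ester group would weaken the thiolate somewhat. The forecaster assumed that the ion and its neutral partner would be strongly bound in the gas phase. It reasoned that charge would delocalise into the acceptor. The forecaster expected a forming C8-S5 bond much longer than a normal sulfur-carbon single bond.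

B: How long is that bond at the transition state?

A: In the calculation the transition state has C8-S5 of length 2.47 Å at the transition state, and the product has a C8-S5 distance of 1.87 Å at the end of the path. The blind forecast of 2.40 Å for C8-S5 in the transition state was 0.07 Å too short. GFN2-xTB yielded both the charges and the Wiberg bond orders.

B: And the bond orders at the transition state?

A: The saddle point shows a bond order of 0.33 for C8-S5 at the saddle point, with a bond order of 1.48 for C8-C2 and a bond order of 1.22 for C2-C3.

B: How large is the barrier?

A: The origin of the energies and geometries is OrbMol v2, which is a neural network potential. The potential mimics ωB97M-V/def2-TZVPD. A small network taught on related steps at the potential's target DFT level corrected geometries and energies alike. Numbers mean gas-phase electronic energy, counted from the partners' complex. This step has a barrier of 7.5 kcal/mol. The blind forecast of 9.0 kcal/mol for the barrier came out 1.5 kcal/mol too high. The barrier is counted from one arrangement and conformer of the partners, and a lower one is not ruled out.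

B: Where does the product lie in energy?

A: The step closes with an energy change of -1.1 kcal/mol from the first minimum to the last. The saddle point lies below the separated partners.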